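The reacting atoms of `CC(=O)[CH:1]=[N+:9]=[N-:7].C[CH:4]=[S:5]>>CC(=O)[C@H:1]1[N:9]=[N:7][C@H:4](C)[S:5]1` carry an acetyl group on C1 and a methyl group on C4, and each of these two carbons also bears one hydrogen. As drawn, from left to right, this step is a 1,3-dipolar cycloaddition of a diazo compound to a thiocarbonyl group.

What is each molecule? In `CC(=O)[CH:1]=[N+:9]=[N-:7]`, C1 is double-bonded to N9, the central nitrogen of the diazo group, which has a formal positive charge; the terminal N7 has a formal negative charge. In `C[CH:4]=[S:5]`, the thiocarbonyl group is C4 double-bonded to S5.

Which atoms join? C1-S5 forms, joining the sulfur to the diazo carbon. N7-C4 forms, joining the terminal nitrogen to the thiocarbonyl carbon.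

What becomes of the double bonds at the carbons? C1-N9 drops to a single bond, and S5-C4 drops to a single bond.

What is the product? `CC(=O)[C@H:1]1[N:9]=[N:7][C@H:4](C)[S:5]1` is a five-membered ring of C1, N9, N7, C4 and S5, with a formal charge on none of its atoms. C1 and C4 are stereocentres, each with its configuration drawn.

One level serves throughout, B3LYP-D3(BJ)/def2-SVP, and the energies are electronic; the zero of every barrier is the separated molecules; a solvent model enters by single points alone, on the geometries optimised in the gas phase. This step's barrier stands at 6.5 kcal/mol in a conductor-like polarizable continuum model of acetonitrile and at 5.7 kcal/mol in the SMD (solvation model based on density) continuum model of acetonitrile, a shift of -0.8 kcal/mol with the change of model. Across the 48 steps counted in this class, a median shift of -0.6 kcal/mol is found, and a span of -0.9 kcal/mol to -0.1 kcal/mol for eight of ten; this step is one of the counted; it lies within that span. If a further step of this class is in question, take 0.6 kcal/mol off the value in the conductor-like model of acetonitrile, and the result estimates that step's barrier in the SMD model of acetonitrile; the margin on that is 0.5 kcal/mol, the farthest that the span runs from its median; the margin takes up the spread of the shift: how near a continuum model comes to a real solvent is another matter; more than half of the median shift is margin here (0.5 kcal/mol of 0.6 kcal/mol): the direction carries to a further step, the size much less so. Carried out on this step, the rule gives 6.5 kcal/mol less 0.6 kcal/mol, that is 5.9 kcal/mol; in the SMD model of acetonitrile the calculation finds 5.7 kcal/mol; the two lie 0.2 kcal/mol apart, inside the margin; had nothing been taken off, 0.8 kcal/mol would lie between the two.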